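Study notes on one step, starting from the drawing: `CS[c:5]1o[cH:7][cH:2][cH:3]1.c1coc(C[CH:9]=[O:1])c1>>CS[C@:5]12O[C@H:7]([CH:2]=[CH:3]1)[O:1][C@H:9]2Cc1ccco1`. C5 of the first furan ring carries the methylthio group and sits next to the ring oxygen. C7, on the other side of that oxygen, carries only hydrogen. In the second molecule C9 is the aldehyde carbon, double-bonded to O1, and it also carries a methylene group that links it to a second furan ring. As drawn, from left to right, this step is a hetero-Diels-Alder reaction of a diene with a heterodienophile.

Two bonds form: C5-C9 and C7-O1. C9-O1 drops to a single bond. C5-C3 and C2-C7 drop to single bonds, and C3-C2 rises to a double bond. At the transition state the reacting atoms form a ring of six atoms, and the path is exo.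

The forecaster reasoned that the strong carbonyl pi bond would be traded for a carbon-oxygen single bond and a carbon-carbon single bond. It expected the furan to give up its aromatic stabilisation in that exchange. That trade should leave the reaction energy slightly negative. The forecaster reasoned that the barrier would suffer from an unactivated carbonyl and the absence of a catalyst. The methylthio group should lower it somewhat.

Time to put energies on the step: unless the sentence names something else, read every energy as electronic energy at ωB97M-V/def2-TZVP on geometries from B3LYP-D3(BJ)/def2-SVP in the gas phase and every barrier as measured from the separated molecules. For this saddle point the calculation gives a barrier that comes to 27.0 kcal/mol in electronic energy above the separated molecules at ωB97M-V/def2-TZVP//B3LYP-D3(BJ)/def2-SVP in the gas phase. The blind forecast of 29.0 kcal/mol for the barrier in electronic energy above the separated molecules at ωB97M-V/def2-TZVP//B3LYP-D3(BJ)/def2-SVP in the gas phase proved 2.0 kcal/mol too high, which counts as a hit.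

Now the other kinds of energy, one at a time. Zero-point energy is the vibrational energy that a molecule keeps even at absolute zero. Including it brings us to a barrier that comes to 28.9 kcal/mol in electronic energy with zero-point energy above the separated molecules at ωB97M-V/def2-TZVP//B3LYP-D3(BJ)/def2-SVP in the gas phase. Enthalpy comes next, with a barrier that comes to 28.1 kcal/mol in enthalpy above the separated molecules at ωB97M-V/def2-TZVP//B3LYP-D3(BJ)/def2-SVP in the gas phase. Free energy follows as a barrier that comes to 42.8 kcal/mol in free energy (harmonic, 1 atm) above the separated molecules at ωB97M-V/def2-TZVP//B3LYP-D3(BJ)/def2-SVP in the gas phase. The treatment of the low modes gives a barrier that comes to 43.4 kcal/mol in free energy (low modes after Grimme, 1 atm) above the separated molecules at ωB97M-V/def2-TZVP//B3LYP-D3(BJ)/def2-SVP in the gas phase. The standard state is the last thing to vary, and the harmonic treatment there yields a barrier that comes to 40.9 kcal/mol in free energy (harmonic, 1 M) above the separated molecules at ωB97M-V/def2-TZVP//B3LYP-D3(BJ)/def2-SVP in the gas phase. The low-mode treatment at that standard state yields a barrier that comes to 41.5 kcal/mol in free energy (low modes after Grimme, 1 M) above the separated molecules at ωB97M-V/def2-TZVP//B3LYP-D3(BJ)/def2-SVP in the gas phase.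

Last, where the step leads. The path has a reaction energy that comes to 6.5 kcal/mol in electronic energy between the minima at the two ends of the path at ωB97M-V/def2-TZVP//B3LYP-D3(BJ)/def2-SVP in the gas phase. Its geometry method has a reaction energy that comes to 12.5 kcal/mol in electronic energy between the minima at the two ends of the path at B3LYP-D3(BJ)/def2-SVP in the gas phase. The two sides have a reaction energy that comes to -0.7 kcal/mol in electronic energy between the separate, relaxed molecules of the two sides at ωB97M-V/def2-TZVP//B3LYP-D3(BJ)/def2-SVP in the gas phase. The blind forecast of -4.0 kcal/mol for the reaction energy in electronic energy between the separate, relaxed molecules of the two sides at ωB97M-V/def2-TZVP//B3LYP-D3(BJ)/def2-SVP in the gas phase proved 3.3 kcal/mol too low.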